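`FC(F)(F)c1ccc(/[CH:6]=[CH:8]/[CH2:9][SiH3:4])cc1>>FC(F)(F)c1ccc([C@@H:6]([CH:8]=[CH2:9])[SiH3:4])cc1`

`c1ccc(/[CH:6]=[CH:8]/[CH2:9][SiH3:4])nc1>>c1ccc([C@H:6]([SiH3:4])[CH:8]=[CH2:9])nc1`

Read from left to right, both reactions drawn here are of one class: each is a 1,3-silyl shift of an allylsilane.

One swap separates the two drawings: the ring on C6 is a 4-(trifluoromethyl)phenyl ring in the 4-(trifluoromethyl)phenyl member and a 2-pyridyl ring in the 2-pyridyl member. The rest of both reactants is one chain. C6 carries the ring and one hydrogen and is double-bonded to C8, drawn trans; C8 is joined to the methylene carbon C9, and C9 carries the silyl group through Si4. Same bond changes in both reactions: Si4-C6 forms and Si4-C9 breaks, so the silyl group ends up on C6. C8-C6 drops to a single bond, and C9-C8 rises to a double bond. Note the position of the swap: the changed group sits directly on C6, an atom that takes on the new bond to silicon. In the 4-(trifluoromethyl)phenyl member, the trifluoromethyl group stands para to the ring carbon bonded to C6. In the 2-pyridyl member, the ring nitrogen stands right next to that ring carbon. Each product has a saturated C6 bearing the ring, one hydrogen, the silyl group and a vinyl group, C8 and C9, with C9 now a terminal methylene. C6 is a stereocentre in both products, with one configuration drawn.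

The barriers are told in electronic energy, all of them at B3LYP-D3(BJ)/def2-SVP; either member's barrier starts from the reactant at its lowest located minimum; two barriers that lie 1.0 kcal/mol or less apart count as too close to call; one set of geometries, from the gas phase, serves both media.

In the gas phase, the 4-(trifluoromethyl)phenyl member has a barrier of 47.5 kcal/mol and the 2-pyridyl member one of 45.2 kcal/mol, a gap of 2.3 kcal/mol with the 2-pyridyl member as the lower.

The 4-(trifluoromethyl)phenyl member comes to a barrier of 46.9 kcal/mol in a conductor-like polarizable continuum model of toluene, the 2-pyridyl member to one of 45.3 kcal/mol; between the two lies a gap of 1.6 kcal/mol, the 2-pyridyl member being the lower.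

The 4-(trifluoromethyl)phenyl member's barrier moves by -0.6 kcal/mol from the gas phase to the conductor-like model of toluene, the 2-pyridyl member's by +0.1 kcal/mol; taken as the 2-pyridyl member's barrier less the 4-(trifluoromethyl)phenyl member's, the gap is -2.3 kcal/mol in the gas phase and -1.6 kcal/mol in the conductor-like model of toluene, a move of 0.7 kcal/mol.

For the 245 pairs counted in this class, which 186 reactions make up, the sizes of the moves have these medians: 0.6 kcal/mol for a barrier, 0.2 kcal/mol for a gap; for eight of ten gaps the move is 0.5 kcal/mol or less; where the gap is called in the gas phase, in 158 pairs, the order holds in the conductor-like model of toluene in 154, turns in none and is too close to call in 4; this pair is one of those counted.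

When a further pair of the class is taken up, the gap in the gas phase carries over to the conductor-like model of toluene as it is, within 0.5 kcal/mol in eight cases of ten; a single barrier is another matter: its median move, 0.6 kcal/mol, is at least twice the gap's, 0.2 kcal/mol; the 0.5 kcal/mol comes from the spread of the gaps' moves and holds nothing of the error of the continuum model.

This pair's gap moves by 0.7 kcal/mol, beyond the 0.5 kcal/mol that eight of ten keep; the pair's order holds: the 2-pyridyl member has the lower barrier in the gas phase and in the conductor-like model of toluene.

How often such an estimate holds was counted on some computed cases of the class; for further cases it may hold less often.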